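Seeing `C[N+:1](C)([O-:8])[CH2:3]/[CH:5]=[CH:6]/c1ccccc1Cl>>C[N:1](C)[O:8][C@H:6](c1ccccc1Cl)[CH:5]=[CH2:3]`, the forecaster reasoned that the formal charges on N1 and O8 would be quenched in the product. The step drawn here, read from left to right, is a [2,3]-Meisenheimer rearrangement of an allylic amine oxide.

The drawing can be read atom by atom. N1 bears two methyl groups, the oxygen O8 and the methylene carbon C3, with a formal positive charge on N1 and a formal negative charge on O8. C3 is joined to C5, C5 carries a double bond to C6, and C6 bears the ortho-chlorophenyl ring. On the right-hand side O8 is still attached to N1 and has gained C6 as a second neighbour, and neither nitrogen nor oxygen carries a formal charge. C6-O8 forms and C3-N1 breaks in the same step. C5-C3 rises to a double bond, and C6-C5 drops to a single bond.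

From the quenched charges the forecaster concluded that the transition state would be early. The saddle point should therefore resemble the reactant. The forecaster expected C3-N1 to have stretched only modestly at that point. C6 would become a secondary benzylic centre, and the forecaster judged that this would leave C6-O8 longer and looser than the breaking bond. The forecaster assumed that the two changes would run unevenly within one movement. For the barrier, the forecaster reasoned that the oxide oxygen would be nucleophilic and held close to C6 by the short tether. The two methyl groups should make N1 a good leaving centre. Partial positive character should develop at C6 as O8 approaches, and the aryl ring should delocalise it and ease the climb. The forecaster argued that a strong energetic drive and a charge-assisted cyclic geometry would fix the final height.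

The height of the climb is the question to take up now. Energies are given in electronic energy at ωB97M-V/def2-TZVP//B3LYP-D3(BJ)/def2-SVP in the gas phase, unless something else is named, and a barrier is counted from the minimum at the reactant end of the path. On the geometries optimised at B3LYP-D3(BJ)/def2-SVP, the saddle point's and those of the minima on both sides, the barrier in electronic energy above the minimum at the reactant end of the path in the gas phase comes to 8.5 kcal/mol at B3LYP-D3(BJ)/def2-SVP, 11.2 kcal/mol at B3LYP/6-31G(d), 21.1 kcal/mol at M06-2X/def2-TZVP, 14.9 kcal/mol at ωB97X-D/def2-SVP and 19.3 kcal/mol at ωB97M-V/def2-TZVP. The blind forecast of 21.0 kcal/mol for the barrier in electronic energy above the minimum at the reactant end of the path at ωB97M-V/def2-TZVP//B3LYP-D3(BJ)/def2-SVP in the gas phase lies 1.7 kcal/mol over the calculated value and counts as a hit. For the whole step, the calculation arrives at a reaction energy in electronic energy between the minima at the two ends of the path at ωB97M-V/def2-TZVP//B3LYP-D3(BJ)/def2-SVP in the gas phase that comes to -12.4 kcal/mol.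

The geometry of the saddle point comes next, and it is a true saddle, with a single imaginary frequency of 109i cm-1. Of the stretching of the two forming and breaking bonds in the imaginary mode, C6-O8 makes up 38%. The bond between oxygen and carbon ends at a C6-O8 distance of 1.43 Å at the product end of the path, and the optimised saddle point has a C6-O8 distance of 2.21 Å at the transition state. The forecast of 2.22 Å for C6-O8 is 0.01 Å longer than the calculated value and counts as a hit. The bond between carbon and nitrogen starts from a C3-N1 distance of 1.55 Å at the reactant end of the path and stands at a C3-N1 distance of 2.21 Å at the transition state. The forecast of 2.08 Å for C3-N1 is 0.13 Å shorter than the calculated value and counts as a hit.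

Distances alone leave open how far each bond has travelled, and for that question the electronic structure of the saddle point is needed. Here by bond order is meant the Wiberg bond order in the IAO basis, by charge the IAO charge, at B3LYP-D3(BJ)/def2-SVP. The two bonds that form and break carry a C6-O8 bond order of 0.27 at the transition state and a C3-N1 bond order of 0.31. Along the carbon chain the same structure has a C5-C3 bond order of 1.47 and a C6-C5 bond order of 1.45. C6-O8 stands at 27% of its change in bond order, and C3-N1 stands at 64% of its change in bond order. The two forming and breaking bonds have made 45% of their change in bond order on average. The blind forecast that the transition state would be early does not hold: the transition state is central.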